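`[CH2:7]=[CH:4][CH:1]=[CH2:6].C1CC1[CH:8]=[O:5]`

Notes to self, one change only: the hydrogen member has a diene with a methylene end at C7, and the chloro member has chlorine in place of one hydrogen on that same carbon. The partner is the aldehyde `O=CC1CC1` in both cases. The hydrogen member starts from `C=CC=C`, the chloro member from `C=C/C=C/Cl`.

Mapped out, the hydrogen member is `[CH2:7]=[CH:4][CH:1]=[CH2:6].C1CC1[CH:8]=[O:5]>>C1CC1[C@@H:8]1[CH2:7][CH:4]=[CH:1][CH2:6][O:5]1` and the chloro member is `Cl/[CH:7]=[CH:4]/[CH:1]=[CH2:6].C1CC1[CH:8]=[O:5]>>Cl[C@H:7]1[CH:4]=[CH:1][CH2:6][O:5][C@H:8]1C1CC1`.

Where does the chlorine sit relative to the reacting atoms? Directly on one of them. C7 is a terminal carbon of the diene, and C7-C8 forms there to the carbonyl carbon. At the opposite terminus, C6-O5 forms to the carbonyl oxygen. Two bonds form, then. C8-O5 drops to a single bond, C7-C4 and C1-C6 drop to single bonds, and C4-C1 rises to a double bond. The product is a six-membered ring containing O5, C6, C1, C4, C7 and C8, with the cyclopropyl group on C8. In the chloro product, the chlorine stays on C7, the ring neighbour of C8. At the transition state of both members, the reacting atoms form a ring of six atoms, endo.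

Open questions. What does chlorine on C7 do to the barrier? How far has C7-C8, the bond at the changed carbon, come at the saddle point? How far has C6-O5, at the opposite terminus? What charge does C7 carry? Where does the step end?

Energies now: what follows is electronic energy at ωB97M-V/def2-TZVP on geometries from B3LYP-D3(BJ)/def2-SVP in the gas phase wherever nothing else is named, with each barrier counted from the separated molecules. In the calculation, from the hydrogen member to the chloro member the barrier in electronic energy above the separated molecules at ωB97M-V/def2-TZVP//B3LYP-D3(BJ)/def2-SVP in the gas phase goes down by 1.5 kcal/mol, from 29.0 kcal/mol to 27.5 kcal/mol.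

On to the two saddle points. By bond order is meant the Wiberg bond order in the IAO basis, by charge the IAO charge, at B3LYP-D3(BJ)/def2-SVP. The bond to ask about is C7-C8, right at the chlorine's carbon, and then C6-O5, three bonds along the diene chain from C7. Setting the two optimised structures side by side, the two members are about the same in the share of its change in bond order that C7-C8 has made, the share of its change in bond order that C6-O5 has made, the charge on C6, the charge on C8 and the charge on O5, all at the transition state.

That leaves the carbon carrying the change. On C7, the charge on C7 at the transition state of the hydrogen member, -0.29 e, is more negative than that at the transition state of the chloro member, -0.16 e.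

Where does each saddle point stand along its step? Here, the transition state is central in both members.

And the far end of the step, with the ring closed? For the two ring products, the reaction energy in electronic energy between the separate, relaxed molecules of the two sides at ωB97M-V/def2-TZVP//B3LYP-D3(BJ)/def2-SVP in the gas phase for the hydrogen member, -24.1 kcal/mol, and that for the chloro member, -23.9 kcal/mol, are about the same.

The calculation has a second pair of barriers to set beside the first: the barrier in electronic energy above the separated molecules at B3LYP-D3(BJ)/def2-SVP in the gas phase for the hydrogen member, 24.4 kcal/mol, is higher than that for the chloro member, 21.9 kcal/mol.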